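`O=[C:5]=[CH:7]F.CCOC[CH:2]=[O:1]>>CCOC[C@H:2]1[C@H:7](F)[C:5](=O)[O:1]1`

`O=[C:5]=[CH:7]Br.CCOC[CH:2]=[O:1]>>CCOC[C@H:2]1[C@H:7](Br)[C:5](=O)[O:1]1`

One class holds both reactions shown: taken from left to right as drawn, either one is a [2+2] cycloaddition of a ketene with a carbonyl compound to a beta-lactone.

The single change between the fluoro member and the bromo member is the halogen atom on C7: fluorine in the fluoro member, bromine in the bromo member. The left-hand side of each reaction holds two separate molecules. One is a ketene, in which C7 is double-bonded to C5 and C5 is double-bonded to an oxygen atom. The other is an aldehyde, with C2 double-bonded to O1 and an ethoxymethyl group on C2. The right-hand side of each reaction holds one molecule, a beta-lactone with a four-membered ring. That ring runs from C2 through C7 and C5 to O1 and back to C2. Two bonds form, C7-C2 and C5-O1, and these are the bonds that the left-hand side lacks. C7-C5 drops to a single bond, and C2-O1 drops to a single bond. C2 and C7 are stereocentres in the product as drawn. The halogen atom sits directly on C7 on each side, so it stands on an atom whose bonds change. On the left-hand side C7 is a ketene carbon; on the right-hand side it is a ring carbon bonded to C2 and C5.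

A reaction energy is, for both members, the difference between the separate, relaxed molecules of the two sides, left-hand side subtracted from right-hand side; neither the kind of energy nor the medium changes: each number is an electronic reaction energy in the gas phase; two reaction energies within 1.0 kcal/mol of each other are too close to call; otherwise the more negative one is named as the lower; at neither level is a structure relaxed again: reactants and products stand as optimised at B3LYP-D3(BJ)/def2-SVP. The fluoro member has a reaction energy of -46.2 kcal/mol at B3LYP-D3(BJ)/def2-SVP, the bromo member one of -39.3 kcal/mol; the difference comes to 6.9 kcal/mol, and the lower value belongs to the fluoro member. At B3LYP-D3(BJ)/def2-TZVP, -39.5 kcal/mol is computed as the reaction energy of the fluoro member, -32.5 kcal/mol as that of the bromo member; the difference comes to 7.0 kcal/mol, and the lower value belongs to the fluoro member. The difference, the bromo member's reaction energy less the fluoro member's, is itself a reaction energy: that of a formal exchange, the bromo member's reaction run forwards and the fluoro member's run backwards. The shifts from B3LYP-D3(BJ)/def2-SVP to B3LYP-D3(BJ)/def2-TZVP are +6.7 kcal/mol (the fluoro member) and +6.8 kcal/mol (the bromo member); that takes the difference from +6.9 kcal/mol to +7.0 kcal/mol: a change of 0.1 kcal/mol. In this class, where 461 pairs of 357 reactions are counted, 0.4 kcal/mol is the median size of a difference's change, 6.2 kcal/mol that of a reaction energy's shift; in eight pairs out of ten the change is 1.1 kcal/mol or less; 393 pairs can be ranked at B3LYP-D3(BJ)/def2-SVP, and at B3LYP-D3(BJ)/def2-TZVP the ranking is unchanged in 382, reversed in none and lost, as too close, in 11; this pair is part of that count. If the pair is a new one of this class, the difference at B3LYP-D3(BJ)/def2-SVP serves as the estimate at B3LYP-D3(BJ)/def2-TZVP, to within 1.1 kcal/mol eight times out of ten; in 382 of the 393 ranked pairs the lower member stays the same; one reaction energy alone shifts by 6.2 kcal/mol in the median, at least double the 0.4 kcal/mol of a difference; agreement between the two settings is counted; the accuracy of either level is a separate matter. For this pair the rule is off by 0.1 kcal/mol, a miss within the 1.1 kcal/mol that covers eight pairs in ten; the fluoro member stays the lower member, at B3LYP-D3(BJ)/def2-SVP and at B3LYP-D3(BJ)/def2-TZVP.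

How often such an estimate holds was counted on some computed cases of the class; for further cases it may hold less often.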